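Across `C=C(C)N(N)[CH:4](C)[OH:6]>>C=C(C)N(N)[C:4](C)=[O:6].[H][H]`, H6-H4 forms. C4-H4 breaks, and O6-H6 breaks. What changes in this step is this: a hydrogen-hydrogen bond forms, a carbon-hydrogen bond breaks, a hydrogen-oxygen bond breaks and a carbon-oxygen single bond becomes a double bond; the class of this step holds steps that start from one molecule, taken from two public data sets and computed anew, that share one pattern of such changes with it. Of a structure only the changing bonds, and which of them have an atom in common, decide on membership; 9 non-hydrogen atoms is the largest member's size. The reactant, `C=C(C)N(N)[CH:4](C)[OH:6]`, is a neutral molecule built round a nitrogen that bears an amino group, an alkene carbon with its methylene end and its methyl group, and the carbon C4. This nitrogen separates C4 from the amino group and from the alkene carbon. C4 bears four different groups: the nitrogen, a methyl group, the hydrogen H4 and the hydroxyl oxygen O6, which carries H6. H4 and H6 therefore stand on the two ends of one bond, C4-O6. Both hydrogens come from the reactant, and the drawn equation holds one starting molecule. At the saddle point, the reacting atoms C4, O6, H6 and H4 form a ring of four atoms. New in the products are the H6-H4 bond of dihydrogen, `[H][H]`, a separate molecule, and the double bond C4-O6 of `C=C(C)N(N)[C:4](C)=[O:6]`, where C4 bears the nitrogen, the methyl group and O6, as part of an acetyl group on that nitrogen, and O6 is bonded to C4 alone. Electronic energies in the gas phase, barriers from the minimum at the reactant end of the path; both levels on geometries from B3LYP-D3(BJ)/def2-SVP. This step's barrier is 72.9 kcal/mol at B3LYP-D3(BJ)/def2-SVP and 75.6 kcal/mol at ωB97M-V/def2-TZVP: it moves by +2.7 kcal/mol. Eight of ten of the 106 steps of its class computed alike show a move between +1.9 kcal/mol and +5.4 kcal/mol, with a median of +2.6 kcal/mol: this step lies inside that span. The class moves by +2.6 kcal/mol in the median, by less than its allowance; on a single step the median may help or not; for a next step computed alike expect the barrier at ωB97M-V/def2-TZVP within 2.8 kcal/mol of its barrier at B3LYP-D3(BJ)/def2-SVP plus the class's median: it held in eight of ten or more of these steps. If nothing is added, this step's barrier at B3LYP-D3(BJ)/def2-SVP is 2.7 kcal/mol off the one at ωB97M-V/def2-TZVP; the class's median added gives a sum of 75.5 kcal/mol, 0.1 kcal/mol away: within the allowance. The 106 steps counted include this step.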